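As drawn in `C[C@H:1]1[NH:3][C:8](=O)[CH2:6]1>>C[CH:1]=[CH2:6].O=[C:8]=[NH:3]`, a methyl group sits on C1 of the lactam, a hydrogen on N3 and a carbonyl oxygen on C8, and C6 is a methylene carbon. The steps of its class are taken from two public data sets and computed anew: those in which the same pattern of bonds between the same elements forms, breaks and changes in order. The ring of the reactant `C[C@@H:1]1[CH2:6][C:8](=O)[NH:3]1` has four atoms and runs from C1 to N3, on to C8 and C6, and back to C1. C1 is the one stereocentre of the molecule as drawn, and it carries one hydrogen beside the methyl group. N3 stands between C1 and the carbonyl carbon C8, and these two atoms, N3 and C8, make up the amide link of the ring. C6 joins the carbonyl carbon to the methyl-bearing carbon. N3 and C6 carry no substituent other than hydrogen.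

Two bonds break in this step, and they share no atom: C6-C8 breaks, and C1-N3 breaks. The two remaining ring bonds stay in place and change in order: C1-C6 rises to a double bond, and N3-C8 rises to a double bond. At the saddle point the reacting atoms form a ring of four atoms. Two molecules leave the step. One is propene, `[CH2:6]=[CH:1]C`, in which the new double bond joins C1, bearing the methyl group and one hydrogen, to C6, now a terminal methylene carbon; the stereocentre is gone. The other is isocyanic acid, `[NH:3]=[C:8]=O`, in which the new double bond joins N3, bearing its hydrogen, to C8, which retains its oxygen. Gas phase, electronic energies, barriers from the minimum at the reactant end of the path; the geometries come from B3LYP-D3(BJ)/def2-SVP. 50.1 kcal/mol at B3LYP/def2-SVP, 49.7 kcal/mol at B3LYP-D3(BJ)/def2-SVP: this step's barrier moves by -0.4 kcal/mol between the two. Over 85 steps of the class, computed alike, that change has a median of -0.5 kcal/mol; its middle eight tenths run from -0.8 kcal/mol to +0.1 kcal/mol: this step lies inside that span. The class's median move, -0.5 kcal/mol, is small: what counts on a next step of this class computed alike is the allowance: the barrier at B3LYP/def2-SVP with the median added came within 0.6 kcal/mol of the barrier at B3LYP-D3(BJ)/def2-SVP in eight of ten or more of these steps. For this step the sum is 49.6 kcal/mol and the barrier at B3LYP-D3(BJ)/def2-SVP 49.7 kcal/mol: 0.1 kcal/mol apart, within the allowance; with nothing added the two barriers lie 0.4 kcal/mol apart; this step is one of the 85 steps counted.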